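I start from the drawing: `COB(OC)[C@@H]1C[C@@H:1]2[N:7]=[N:6][C@@:9]1(C)[N:3]=[N:4]2>>COB(OC)[C@@H]1C[CH:1]=[N:7][N:6]=[C:9]1C.[N:4]#[N:3]`. C9 carries a methyl group. Its ring neighbour carries the dimethoxyboryl group and one hydrogen. C1 carries one hydrogen, and its ring neighbour is a methylene. That methylene links C1 to the boron-bearing carbon. So three bridges of two atoms each join C1 and C9: N7 and N6, N3 and N4, and the two carbons. Any two of these bridges close a ring of six atoms.

Now the right side of the arrow. N3 and N4 have left as dinitrogen. What stays is one ring of six atoms, with C1, N7, N6 and C9 in a row. The ring keeps the boron group and the methyl group. The step drawn here, read from left to right, is a retro-Diels-Alder loss of dinitrogen from the bicyclic adduct of an azine and an alkene.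

I read off the bonds. C9-N3 breaks. N4-C1 breaks. C9-N6 rises to a double bond. C1-N7 rises to a double bond. N7-N6 drops to a single bond. N3-N4 ends as the triple bond of dinitrogen.

That much the drawing tells me. It gives me no energy. How high is the saddle point between these two ends? One saddle point can carry several numbers, so which number do I mean by the barrier? Does that height stay put when the level of theory changes? And where does the step land?

I fix my terms now. What follows is electronic energy at ωB97M-V/def2-TZVP on geometries from B3LYP-D3(BJ)/def2-SVP in the gas phase wherever nothing else is named, with each barrier counted from the reactant at its lowest located minimum. For this step the calculation finds a barrier in electronic energy above the reactant at its lowest located minimum at ωB97M-V/def2-TZVP//B3LYP-D3(BJ)/def2-SVP in the gas phase that comes to 12.6 kcal/mol. That is my working number.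

I stay with this one saddle point. What do other levels make of it? Keeping the structures of the saddle point and of the minima on both sides as B3LYP-D3(BJ)/def2-SVP gave them, the barrier in electronic energy above the reactant at its lowest located minimum in the gas phase is 9.1 kcal/mol at B3LYP-D3(BJ)/def2-SVP, 9.2 kcal/mol at B3LYP-D3(BJ)/6-31G(d), 12.0 kcal/mol at PBE0-D3(BJ)/def2-TZVP, 12.5 kcal/mol at ωB97X-D/def2-TZVP and 12.6 kcal/mol at ωB97M-V/def2-TZVP. I take them one at a time against the level that built the geometries. With B3LYP-D3(BJ)/def2-SVP as the reference, B3LYP-D3(BJ)/6-31G(d)//B3LYP-D3(BJ)/def2-SVP moves the barrier, counted from the reactant at its lowest located minimum, by no more than 0.1 kcal/mol, which counts as about the same, in electronic energy in the gas phase. Next, with B3LYP-D3(BJ)/def2-SVP as the reference, PBE0-D3(BJ)/def2-TZVP//B3LYP-D3(BJ)/def2-SVP gives a barrier, counted from the reactant at its lowest located minimum, that is 2.9 kcal/mol higher, in electronic energy in the gas phase. Then, with B3LYP-D3(BJ)/def2-SVP as the reference, ωB97X-D/def2-TZVP//B3LYP-D3(BJ)/def2-SVP gives a barrier, counted from the reactant at its lowest located minimum, that is 3.4 kcal/mol higher, in electronic energy in the gas phase.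

One question is left: where does the step lead? I compare the two ends of the path. The step has a reaction energy in electronic energy between the minima at the two ends of the path at B3LYP-D3(BJ)/def2-SVP in the gas phase that comes to -34.6 kcal/mol. It shows a reaction energy in electronic energy between the minima at the two ends of the path at ωB97M-V/def2-TZVP//B3LYP-D3(BJ)/def2-SVP in the gas phase that comes to -36.7 kcal/mol.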